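We put the reaction on the board and begin where the forecaster began: `S(C(F)(F)F)C1=C[C@H](c2c([C@H]1SC[C@@H](C([O-])=O)N)[n+]([O-:2])c(s2)C(=O)N)[N+](=O)[O-].[Br:4][CH2:3]C=C>>[CH2:3]([O:2][n+]1c2c([C@H]([N+](=O)[O-])C=C([C@@H]2SC[C@@H](C(=O)[O-])N)SC(F)(F)F)sc1C(N)=O)C=C.[Br-:4]`. What happens here is an SN2 attack on an alkyl halide by an anion. The forecaster pictured O2 attacking the allylic carbon C3 from the rear while bromide leaves.

Let us read the drawing with that picture in mind. In the substrate O2 carries a formal negative charge and is bonded to the ring nitrogen, which carries a formal positive charge. The carboxamide group stands on the ring carbon between that nitrogen and the ring sulfur. In the allyl bromide, C3 holds Br4 next to the double bond. O2-C3 forms and C3-Br4 breaks, and in the product the ring nitrogen bears an allyloxy group, with a bromide ion beside it.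

The forecaster reasoned that O2 was a weak nucleophile. It argued that the carboxamide, nitro and trifluoromethylthio groups would leave the ring electron-poor and the oxygen lone pairs tightly bound. It reasoned that alkylation would create a positive ring and a separate bromide, and that such charge separation would suffer badly. It expected the allylic double bond to give some help by delocalising the transition state. The forecaster reasoned that bromide would have to detach a good deal before the charge found enough stabilisation, so it expected a stretched C3-Br4 in the transition structure. It expected O2-C3 to be long there too.

Now we turn to the calculation. Both geometries and energies were obtained with the neural network potential OrbMol v2. Barriers start from the partners' complex, as gas-phase free energy (1 atm, 298 K, low modes after Grimme), if nothing else is said.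

How high is the climb? The calculation gives a barrier of 36.0 kcal/mol. The blind forecast of 27.0 kcal/mol for the barrier came out 9.0 kcal/mol too low. The path began from a single starting conformer.

What does the saddle point look like? Bond orders (Wiberg) and charges are those of GFN2-xTB. For the angle at C3 we read O2-C3-Br4 at 155° at the transition state. For the two changing bonds we read a bond order of 0.48 for O2-C3 at the saddle beside a bond order of 0.23 for C3-Br4. Between the two partners, the substrate has given up charge at the saddle point, and the allyl bromide has taken up charge at the saddle point.

Now the lengths of the forming bond: we read O2-C3 measuring 1.50 Å in the path's last minimum beside O2-C3 measuring 1.86 Å at the transition state. The guess of 1.95 Å for O2-C3 proved 0.09 Å too long. For the breaking bond we have a C3-Br4 length of 1.97 Å at the reactant end beside C3-Br4 of length 2.82 Å at the saddle. The guess of 2.45 Å for C3-Br4 was 0.37 Å too short. The potential imitates ωB97M-V/def2-TZVPD.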